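In `N#C[C@@H:4]1[CH:5]=[C:8](C(F)(F)F)[O:2]1>>N#C/[CH:4]=[CH:5]/[C:8](C(F)(F)F)=[O:2]`, a cyano group sits on C4 and a trifluoromethyl group sits on C8 of a four-membered ring made up of O2, C4, C5 and C8. C4 and C5 each carry one hydrogen, and the ring's carbon-carbon double bond joins C5 to C8. As drawn, from left to right, this step is a four-electron ring opening of a 2H-oxete. In the drawing, O2-C4 breaks and the ring opens to a chain. O2-C8 rises to a double bond, C5-C4 rises to a double bond, and C8-C5 drops to a single bond. The cyano group then stands on one end of the new alkene, and the trifluoromethyl group stands on the new carbonyl carbon.

These structures leave several questions open. How long is the breaking bond at the saddle point? How far have the bonds of the ring changed there? Which end of the breaking bond takes up electron density?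

Optimised structures on the path have an O2-C4 distance of 1.47 Å at the reactant end of the path and an O2-C4 distance of 1.95 Å at the transition state. The charges are IAO charges and the bond orders are of Wiberg's kind, in the IAO basis, at B3LYP-D3(BJ)/def2-SVP. The saddle point has an O2-C4 bond order of 0.54 at the transition state, and O2-C4 has covered 44% of the way to its product bond order. The other bonds of the ring have an O2-C8 bond order of 1.35, a C5-C4 bond order of 1.21 and a C8-C5 bond order of 1.50. Where does this structure lie between the two ends of the path? The transition state is central, and along the path the bonds change in one stage.

Now the two ends of the breaking bond. The two atoms hold -0.34 e on O2 at the reactant end of the path and 0.08 e on C4. Next come -0.37 e on O2 at the transition state and 0.05 e on C4.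

How high is the climb to this saddle point? For its height, the level is M06-2X/def2-TZVP//B3LYP-D3(BJ)/def2-SVP in the gas phase and the energies are given in free energy (harmonic, 1 M), unless something else is named; a barrier is counted from the minimum at the reactant end of the path. Does the height change with the functional? Keeping the structures of the saddle point and of the minima on both sides as B3LYP-D3(BJ)/def2-SVP gave them, the barrier in free energy (harmonic, 1 M) above the minimum at the reactant end of the path in the gas phase is 20.3 kcal/mol at B3LYP-D3(BJ)/def2-SVP, 23.4 kcal/mol at PBE0-D3(BJ)/def2-TZVP, 24.9 kcal/mol at ωB97M-V/def2-TZVP, 24.8 kcal/mol at ωB97X-D/def2-TZVP and 27.4 kcal/mol at M06-2X/def2-TZVP. Does a polar continuum move the barrier? Going from the gas phase to the SMD (solvation model based on density) continuum model of acetonitrile at B3LYP-D3(BJ)/def2-SVP, in electronic energy, moves the barrier, counted from the reactant at its lowest located minimum, by 0.5 kcal/mol, which counts as about the same. Where does the step end? The calculation assigns it a -29.8 kcal/mol reaction energy in free energy (harmonic, 1 M) between the minima at the two ends of the path at M06-2X/def2-TZVP//B3LYP-D3(BJ)/def2-SVP in the gas phase.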